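I start with the reaction as drawn: `[CH2:5]=[S+:2][O-:3].CC(C)(C)C(=O)[CH:4]=[CH2:8]>>CC(C)(C)C(=O)[C@@H:4]1[O:3][S:2][CH2:5][CH2:8]1`. I read the left partner atom by atom. C5 is a methylene end, double-bonded to S2. S2 bears the formal positive charge and carries O3, which bears the formal negative charge. Now the right partner. C8 is a methylene end too, double-bonded to C4. C4 holds one hydrogen and carries the carbonyl group, and that carbonyl carbon carries a tert-butyl group. Two bonds must form: C5-C8 and O3-C4. C5-S2 drops to a single bond, and C8-C4 drops to a single bond. O3, S2, C5, C8 and C4 then make a ring of five atoms in the product, with the carbonyl group as a substituent on C4.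

As drawn, from left to right, this step is a 1,3-dipolar cycloaddition of a sulfine (a thiocarbonyl oxide) to an alkene.

The transition state here is exo, with the carbonyl group s-cis to the reacting C8-C4 double bond. How high is the climb to it? Is there one number for that climb, or several? Which way does each kind of energy move it? And where does the step end?

I need an energy now, and I fix the convention: energies are given in electronic energy at ωB97M-V/def2-TZVP//B3LYP-D3(BJ)/def2-SVP in the gas phase, unless something else is named, and a barrier is counted from the separated molecules. For the saddle point of this step, the calculation gives a barrier in electronic energy above the separated molecules at ωB97M-V/def2-TZVP//B3LYP-D3(BJ)/def2-SVP in the gas phase that comes to 14.0 kcal/mol.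

I stay with this one saddle point and change the kind of energy. Zero-point energy comes first, and I get a barrier in electronic energy with zero-point energy above the separated molecules at ωB97M-V/def2-TZVP//B3LYP-D3(BJ)/def2-SVP in the gas phase that comes to 16.2 kcal/mol. Enthalpy is my next stop, with a barrier in enthalpy above the separated molecules at ωB97M-V/def2-TZVP//B3LYP-D3(BJ)/def2-SVP in the gas phase that comes to 15.2 kcal/mol.

The free energy of activation is the difference in Gibbs free energy between the transition state and the separated reactants in their standard state. The calculation arrives at a barrier in free energy (harmonic, 1 atm) above the separated molecules at ωB97M-V/def2-TZVP//B3LYP-D3(BJ)/def2-SVP in the gas phase that comes to 29.2 kcal/mol. Going from electronic energy to free energy (harmonic, 1 atm) at B3LYP-D3(BJ)/def2-SVP in the gas phase raises the barrier, counted from the separated molecules, by 15.2 kcal/mol.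

I change the treatment of the low modes and land on a barrier in free energy (low modes after Grimme, 1 atm) above the separated molecules at ωB97M-V/def2-TZVP//B3LYP-D3(BJ)/def2-SVP in the gas phase that comes to 29.5 kcal/mol. The standard state is the last thing I change. That switch gives a barrier in free energy (harmonic, 1 M) above the separated molecules at ωB97M-V/def2-TZVP//B3LYP-D3(BJ)/def2-SVP in the gas phase that comes to 27.3 kcal/mol. With the other low-mode treatment, I hold a barrier in free energy (low modes after Grimme, 1 M) above the separated molecules at ωB97M-V/def2-TZVP//B3LYP-D3(BJ)/def2-SVP in the gas phase that comes to 27.6 kcal/mol.

That leaves the end of the path. The step shows a reaction energy in electronic energy between the minima at the two ends of the path at B3LYP-D3(BJ)/def2-SVP in the gas phase that comes to -35.1 kcal/mol. It also has a reaction energy in electronic energy between the minima at the two ends of the path at ωB97M-V/def2-TZVP//B3LYP-D3(BJ)/def2-SVP in the gas phase that comes to -29.0 kcal/mol.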